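Study notes, starting from the drawing. In `CC(=O)/[CH:3]=[N+:7](/C)[O-:1]`, C3 carries an acetyl group and one hydrogen and is double-bonded to N7; N7 carries a methyl group and O1, with a formal plus on N7 and a formal minus on O1. In `CC(=O)N[C:2](C)=[CH2:4]`, C2 carries a methyl group and the nitrogen of an acetamide group, and C4 is the methylene end of the double bond.

The whole step as drawn: `CC(=O)/[CH:3]=[N+:7](/C)[O-:1].CC(=O)N[C:2](C)=[CH2:4]>>CC(=O)N[C@:2]1(C)[O:1][N:7](C)[C@H:3](C(C)=O)[CH2:4]1`.

The step drawn here, read from left to right, is a 1,3-dipolar cycloaddition of a nitrone to an alkene.

Reading across the arrow, C3-C4 forms and O1-C2 forms, and a five-membered ring of O1, N7, C3, C4 and C2 closes. C3-N7 drops to a single bond, and C4-C2 drops to a single bond. The labels make the connectivity easy to read: the carbon with the acetamide nitrogen, C2, ends up bonded to O1, and the methylene end, C4, ends up bonded to C3, the carbon with the acetyl group. N7 keeps its methyl group, and N7 and O1 carry no formal charge in the ring. C2 and C3 are stereocentres in the drawn product. The transition state on this path is endo, with the methyl group on the alkene as reference group, and s-cis for the carbonyl group on C3.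

For these notes, unless something else is named, barriers are counted from the complex of the two partners and given in electronic energy, in the gas phase, at B3LYP-D3(BJ)/def2-SVP. By bond order is meant the Wiberg bond order in the IAO basis.

Now the pairs to watch on the path: C3 with C4, and O1 with C2. 25% into the stretch of the path in which the bonds change, the electronic energy at B3LYP-D3(BJ)/def2-SVP in the gas phase stands at 15.2 kcal/mol above the complex of the two partners; C3-C4 is 2.40 Å long (bond order 0.17), O1-C2 is 2.32 Å long (0.14).

Where does the transition state lie? The transition state comes at 45% of the stretch of the path in which the bonds change.

How far have the bond changes come there? Judged by how far the bond changes have come at the transition state, 38% on average (under 40% early, over 60% late), the transition state is early; the per cent of the stretch says where it lies on the way, which is another measure.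

How high does that transition state stand? The calculation gives an 18.9 kcal/mol barrier above the complex of the two partners, in electronic energy at B3LYP-D3(BJ)/def2-SVP in the gas phase. Beside it stands a 21.1 kcal/mol barrier above the complex of the two partners, in electronic energy at ωB97M-V/def2-TZVP//B3LYP-D3(BJ)/def2-SVP in the gas phase.

Along the path the bonds change in one stage.

The next point to read is again about C3 with C4 and O1 with C2. 98% into the stretch of the path in which the bonds change, the electronic energy at B3LYP-D3(BJ)/def2-SVP in the gas phase stands at 10.5 kcal/mol below the complex of the two partners; C3-C4 is 1.56 Å long (bond order 0.95), O1-C2 is 1.50 Å long (0.88).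

At 98% of that stretch the path is not yet at its end: the energy there lies 7.9 kcal/mol above the minimum at the product end of the path. In the calculation the step comes with a -18.4 kcal/mol reaction energy between the minima at the two ends of the path, in electronic energy at B3LYP-D3(BJ)/def2-SVP in the gas phase. For steps much like this one the more reliable ωB97M-V/def2-TZVP puts the reaction energy about 9 kcal/mol lower than B3LYP-D3(BJ)/def2-SVP does, which would make it about -27 kcal/mol for this step.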